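In the five-membered ring of `FC(F)[C:9]1=[CH:7][C@H:2]([SiH3:4])[CH:5]=[CH:3]1`, C2 is the one saturated carbon: it carries the silyl group, with silicon Si4, and one hydrogen. Its two ring neighbours are C7 and C5, and each of them bears one hydrogen and stands in a carbon-carbon double bond, C7 to C9 and C5 to C3. The difluoromethyl group sits on C9, the ring carbon bonded to both C7 and C3. It therefore stands on neither C2 nor C5: C9 is two bonds away from C2 through C7, and two bonds away from C5 through C3. The ring is a cyclopentadiene whose two double bonds are joined through C3 and C9, while C2 closes the ring between the diene ends C7 and C5. C2 and C5 are directly bonded, so the silyl group has a neighbouring carbon within reach along the ring. The reaction as drawn is `FC(F)[C:9]1=[CH:7][C@H:2]([SiH3:4])[CH:5]=[CH:3]1>>FC(F)[C:9]1=[CH:3][C@@H:5]([SiH3:4])[CH:2]=[CH:7]1`. On the right-hand side the silyl group stands on C5, and C2 bears only its hydrogen. Si4-C5 forms and Si4-C2 breaks, so silicon passes between two adjacent ring carbons and C5 becomes the saturated carbon. In the same step the double bonds of the ring are rearranged: C2 and C7 are now doubly bonded, as are C3 and C9. Read round the ring, the product again has C9 doubly bonded to a ring carbon whose other neighbour carries the silyl group. The two structures have the same connectivity and differ only in the mark at the stereocentre, so they are mirror images. What remains to ask is how high the saddle point between these two minima lies.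

Energies are electronic, at B3LYP-D3(BJ)/def2-SVP; the barrier is counted from the minimum at the reactant end of the path; each number in a solvent rests on single points at the gas-phase geometries and is set against the gas phase; 0.5 kcal/mol or less counts as about the same. For the silyl shift the calculation finds a barrier of 14.0 kcal/mol in the gas phase. For acetonitrile, the conductor-like model lowers the barrier by 0.6 kcal/mol; SMD lowers it by 0.6 kcal/mol. For toluene, the conductor-like model lowers the barrier by 0.3 kcal/mol; SMD lowers it by 0.2 kcal/mol: both count as about the same as in the gas phase. In the conductor-like model the barrier comes out about the same in acetonitrile and in toluene: 0.3 kcal/mol apart. By charge is meant the IAO charge. The labelled atoms are, as drawn, silicon Si4 and the ring carbons C2, C3, C5, C7 and C9: at them Si4-C5 forms, Si4-C2 breaks, C2-C7 rises to a double bond, C3-C9 rises to a double bond, C5-C3 drops to a single bond and C9-C7 drops to a single bond. Signs aside, the labelled atoms bear about as much charge at the transition state as at the reactant end of the path. In every 100 steps computed alike whose labelled atoms bear about as much charge, signs aside, at the transition state, acetonitrile in the conductor-like model lowers the barrier in 48, raises it in 17 and leaves it about the same in 35: this step belongs to the 48 with the lower barrier; in SMD acetonitrile lowers this step's barrier.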